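`[c:5]1([cH:6]c(c[nH]1)Br)[C:7]([N:2]([CH2:3]c1ccc(cc1)C#N)[CH2:4]C1CCC1)=[O:1]`

Take the rings first, in answer to your question of how this amide turns: a benzene ring, a pyrrole ring and a cyclobutane ring, all hung on the same nitrogen, N2, through single links. `[c:5]1([cH:6]c(c[nH]1)Br)[C:7]([N:2]([CH2:3]c1ccc(cc1)C#N)[CH2:4]C1CCC1)=[O:1]` The benzene ring carries a nitrile group opposite the methylene carbon C3, and C3 joins that ring to N2. The cyclobutane ring reaches N2 through the methylene carbon C4. The pyrrole ring comes in through its carbon C5, which sits beside the ring nitrogen and beside C6, and it bears a bromine on the carbon next to C6. C5 bonds to the carbonyl carbon C7, and C7 bonds to O1 and N2.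

What happens here is a turn about the bond from carbon to nitrogen of a tertiary amide. The bond that turns is C7-N2: O1 and C5 sit on its carbon end, C3 and C4 on its nitrogen end, each trailing its ring. The source of both energies and geometries is a neural network potential, OrbMol v2. The drawing leaves several things open, and these are the ones to ask. Which of C3 and C4 faces O1 at each end of the motion? How do they pass O1 at the top? Does N2 stay flat while it turns, or does it fold? Does C7-N2 stretch, and what do its neighbours C7-O1 and C7-C5 do? Does the pyrrole ring sit still on C7? And what does the trip cost in energy?

Take the geometry first. C3 and C4 trade places: C3 is on the side of O1 at the start, C4 at the end. The torsion O1-C7-N2-C3 reads 75° at the saddle, against about 10° at the start and about 170° at the end. The dihedral angle O1-C7-N2-C4 reads -65° in the transition structure, against about -160° at the start and about -10° at the end. At the transition state C3 and C4 straddle the carbonyl plane and lean toward O1. At the start the angle sum at N2 is 359°, at the saddle point about 345°, at the end 360°. At the start C7-N2 is 1.36 Å, at the transition state 1.43 Å, at the end 1.36 Å. C7-O1 is 1.23 Å at the start, 1.21 Å at the saddle and 1.23 Å at the end. C7-C5 runs from 1.49 Å at the start to 1.46 Å in the transition structure and to 1.49 Å at the end. C7-C5 turns as well on the way. At the saddle point the twist about C7-C5 (zero when flat) comes to about 0°; it is about 25° at the start and about 30° at the end.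

OrbMol v2 aims to copy ωB97M-V with def2-TZVPD. Now for the energies. Values are gas-phase electronic energy, counted from the first minimum. The molecule makes a climb of 15.6 kcal/mol to the saddle point. The path began from one initial conformer. The end lies 2.0 kcal/mol above the start, which leaves a barrier of 13.6 kcal/mol for the way back. Just one of the two paths over the top was computed.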